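A: The step is `O=[C:2](O)[CH:7](O)[C:3]#[CH:8]>>O=[C:2](O)[CH:8]=[C:3]=[CH:7]O`. The forecaster thought of a migrating carbon on seeing it.

B: What do the drawn structures offer?

A: On the left, C7 carries the hydroxyl group, the carboxyl carbon C2 and the alkyne carbon C3, and C3 is triply bonded to the terminal carbon C8. On the right, the carboxyl carbon stands on C8, and the hydroxyl group has stayed on C7. C7-C2 breaks and C2-C8 forms. The triple bond between C3 and C8 becomes a double bond, and C7-C3 rises to a double bond. The three carbons C7, C3 and C8 make up an allene chain at the end.

B: What did the forecaster make of the cost of such a move?

A: The forecaster reasoned that a thermal shift of this kind would be a poor pericyclic process. It argued that a suprafacial path with retention at the migrating carbon would be orbitally disfavoured. It also thought, mistakenly, that the carboxyl carbon would have no low-lying orbital for comfortable bridging, though the empty C=O π* orbital is available at that carbon. The forecaster concluded that the barrier should exceed what a closed-shell concerted rearrangement of this size would normally cost.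

B: And the shape at the top?

A: The forecaster pictured C2 bridging the three-carbon unit with partial bonds to both ends. It reasoned that the two bonds were carbon-carbon bonds of similar strength between similar partners. It expected a nearly symmetric structure lying centrally between the two ends of the path. It also expected both bonds to be stretched, with C7-C2 a little longer than C2-C8.

B: Then to the calculation. What are the two lengths?

A: The bond that breaks starts from C7-C2 measuring 1.55 Å at the reactant end of the path. Next comes C7-C2 measuring 2.19 Å at the transition state. The forecast of 2.15 Å for C7-C2 is 0.04 Å shorter than the calculated value and counts as a hit.

B: And the bond that forms?

A: The path closes with C2-C8 measuring 1.50 Å at the product end of the path. The partial bond comes out with C2-C8 measuring 2.11 Å at the transition state. The forecast of 2.10 Å for C2-C8 is 0.01 Å shorter than the calculated value and counts as a hit.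

B: How high is the climb, and where does the step end up?

A: Barriers are counted from the minimum at the reactant end of the path; unless something else is named they are given in electronic energy, in the gas phase, at ωB97M-V/def2-TZVP//B3LYP-D3(BJ)/def2-SVP. The overall step comes out with a -4.2 kcal/mol reaction energy in electronic energy between the minima at the two ends of the path at ωB97M-V/def2-TZVP//B3LYP-D3(BJ)/def2-SVP in the gas phase. As for the climb, the barrier in electronic energy above the minimum at the reactant end of the path in the gas phase, always with the saddle point and the minima on both sides as optimised at B3LYP-D3(BJ)/def2-SVP, comes to 72.6 kcal/mol at B3LYP-D3(BJ)/def2-SVP, 77.4 kcal/mol at M06-2X/def2-TZVP and 78.6 kcal/mol at ωB97M-V/def2-TZVP. The blind forecast of 58.0 kcal/mol for the barrier in electronic energy above the minimum at the reactant end of the path at ωB97M-V/def2-TZVP//B3LYP-D3(BJ)/def2-SVP in the gas phase lies 20.6 kcal/mol under the calculated value.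

B: Now the look of the structure along the path. What do the charges and bond orders say?

A: By bond order is meant the Wiberg bond order in the IAO basis, by charge the IAO charge, at B3LYP-D3(BJ)/def2-SVP. The carboxyl carbon shows 0.52 e on C2 at the reactant end of the path and 0.59 e on C2 at the transition state. The hydroxyl-bearing carbon has 0.02 e on C7 at the reactant end of the path and -0.08 e on C7 at the transition state. The terminal carbon has -0.19 e on C8 at the reactant end of the path and -0.28 e on C8 at the transition state.

B: And the bonds themselves?

A: The two bonds to the carboxyl carbon carry a bond order of 0.29 for C2-C8 and a bond order of 0.26 for C7-C2. Along the chain the calculation has a bond order of 1.33 for C7-C3 and a bond order of 2.19 for C3-C8.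

B: How far has each of the two got?

A: C2-C8 stands at 28% of its change in bond order, and C7-C2 stands at 73% of its change in bond order. Along the path the bonds change in one stage. The two forming and breaking bonds have made 51% of their change in bond order on average at the transition state. The blind forecast that the transition state would be central holds: this is a central transition state.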